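`N#CC[N:1]=[N+:3]=[N-:5].COC(=O)C[C:6]#[CH:2]>>COC(=O)C[c:6]1[n:1](CC#N)[n:3][n:5][cH:2]1`

`Clc1ccc([N:1]=[N+:3]=[N-:5])cc1.COC(=O)C[C:6]#[CH:2]>>COC(=O)C[c:6]1[n:1](-c2ccc(Cl)cc2)[n:3][n:5][cH:2]1`

The two reactions shown share their class: either one, taken from left to right as drawn, is a 1,3-dipolar cycloaddition of an azide to an alkyne.

Both the cyanomethyl member and the 4-chlorophenyl member start from the same alkyne, a terminal one in which C2 carries the hydrogen and C6 carries a methylene joined to a methyl ester. The left-hand side of each reaction holds two separate molecules: that alkyne and an organic azide, with the nitrogen chain N1, N3, N5, a formal plus charge on N3 and a formal minus charge on N5. The right-hand side holds one molecule, a triazole. Its ring is five-membered, with three nitrogens and two carbons. Reading round the ring gives C6, N1, N3, N5, C2 and back to C6, and the formal charges of the azide are gone. Two bonds are new on the right-hand side of both members: N1-C6 and N5-C2. No bond is gone outright. C6-C2, drawn as a triple bond on the left, is a ring bond on the right, and N3-N5, the end of the azide chain on the left, is a ring bond too. The one group that changes is the substituent on N1: cyanomethyl in the cyanomethyl member, 4-chlorophenyl in the 4-chlorophenyl member. On both sides of each reaction it sits directly on N1, an atom that takes a new bond. The cyano group stands one carbon away from N1, and the chlorine stands on the ring carbon opposite the one bonded to N1.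

The four numbers rest on the structures optimised at B3LYP-D3(BJ)/def2-SVP; which member has the lower, that is the more negative, reaction energy is said only for differences above 1.0 kcal/mol; the reaction energies compared are electronic ones, for the gas phase; right-hand side less left-hand side, taken between the separate, relaxed molecules of the two sides: that is either member's reaction energy.

For the reaction energy at B3LYP/def2-SVP the calculation returns -72.2 kcal/mol for the cyanomethyl member and -65.7 kcal/mol for the 4-chlorophenyl member: the cyanomethyl member is lower in reaction energy by 6.5 kcal/mol.

The reaction energies at B3LYP-D3(BJ)/def2-SVP are -79.7 kcal/mol (the cyanomethyl member) and -73.5 kcal/mol (the 4-chlorophenyl member): a difference of 6.2 kcal/mol, and the cyanomethyl member lies lower.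

The 4-chlorophenyl member's reaction energy less the cyanomethyl member's equals the energy of an exchange on paper, in which the 4-chlorophenyl member's reaction runs forwards and the cyanomethyl member's backwards.

Between B3LYP/def2-SVP and B3LYP-D3(BJ)/def2-SVP the shifts in reaction energy are -7.5 kcal/mol for the cyanomethyl member, -7.8 kcal/mol for the 4-chlorophenyl member; the difference was +6.5 kcal/mol and becomes +6.2 kcal/mol: a change of 0.3 kcal/mol.

The count for this class covers 697 pairs built from 504 reactions: one reaction energy shifts by 6.4 kcal/mol and a pair's difference by 0.5 kcal/mol (median sizes); in eight pairs out of ten the difference changes by 1.0 kcal/mol at most; of 446 pairs with a lower member at B3LYP/def2-SVP, that member is still the lower at B3LYP-D3(BJ)/def2-SVP in 388, the other one in 4, and the call is too close in 54; this pair was itself counted for the class.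

If a further pair from the class is to be judged, estimate the difference at B3LYP-D3(BJ)/def2-SVP by the one at B3LYP/def2-SVP; eight times out of ten the two lie within 1.0 kcal/mol; the lower member stays the lower in 388 of 446 pairs that can be ranked; single reaction energies are shifted at least twice as much, 6.4 kcal/mol against 0.5 kcal/mol in the median; what is measured is the change of level, not the error of either level.

Held against that rule, this pair's difference changes by 0.3 kcal/mol, within the rule's 1.0 kcal/mol; the ranking is the same both times: the cyanomethyl member lies lower at B3LYP/def2-SVP and at B3LYP-D3(BJ)/def2-SVP.

How often such an estimate holds was counted on some computed cases of the class; for further cases it may hold less often.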